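`C1CC1[N+:1](=[CH2:3])[O-:6].c1coc([C:9]#[N:7])n1>>c1coc([C:9]2=[N:7][CH2:3][N:1](C3CC3)[O:6]2)n1`

`C1CC1[N+:1](=[CH2:3])[O-:6].FC(F)(F)[C:9]#[N:7]>>FC(F)(F)[C:9]1=[N:7][CH2:3][N:1](C2CC2)[O:6]1`

Each of the two reactions drawn here, read from left to right, is a 1,3-dipolar cycloaddition of a nitrone to a cyano group.

The oxazol-2-yl member and the trifluoromethyl member start from one and the same nitrone. Its nitrogen N1 carries a cyclopropyl ring, is double-bonded to the methylene carbon C3 and is single-bonded to the oxygen O6; N1 bears the formal positive charge and O6 the formal negative one. The second molecule in each reaction is a cyano compound, with C9 triple-bonded to N7. In both reactions the C3-N7 bond and the O6-C9 bond form in the same step. C3-N1 drops to a single bond, N7-C9 drops to a double bond, and no bond breaks outright. The one group that is changed is the substituent on C9, an atom of the new O6-C9 bond. In the oxazol-2-yl member it is an oxazole ring, joined through the carbon between its ring oxygen and ring nitrogen; in the trifluoromethyl member it is a carbon bearing three fluorine atoms. Each product is a neutral five-membered ring, running O6, N1, C3, N7, C9 and back to O6, with the cyclopropyl ring on N1 and the changed group on C9.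

Gaps of 1.0 kcal/mol or less are left uncalled; for either member a barrier is the height above the separated molecules; the kind of energy and the medium stay the same throughout: electronic energy, in the gas phase; the geometries come from B3LYP-D3(BJ)/def2-SVP for both levels.

At B3LYP-D3(BJ)/def2-SVP the calculation gives 9.5 kcal/mol for the oxazol-2-yl member and 3.2 kcal/mol for the trifluoromethyl member; between the two lies a gap of 6.3 kcal/mol, the trifluoromethyl member being the lower.

The barriers at B3LYP-D3(BJ)/def2-TZVP are 13.5 kcal/mol for the oxazol-2-yl member and 7.8 kcal/mol for the trifluoromethyl member; the trifluoromethyl member's is the lower by 5.7 kcal/mol.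

From B3LYP-D3(BJ)/def2-SVP to B3LYP-D3(BJ)/def2-TZVP the oxazol-2-yl member's barrier moves by +4.0 kcal/mol and the trifluoromethyl member's by +4.6 kcal/mol; with its sign, as the trifluoromethyl member's barrier less the oxazol-2-yl member's, the gap reads -6.3 kcal/mol and then -5.7 kcal/mol: a move of 0.6 kcal/mol.

For the 36 pairs counted in this class, which 31 reactions make up, barriers move by 4.6 kcal/mol in the median, gaps by 0.5 kcal/mol, each taken without its sign; in eight of ten pairs the gap moves by 0.7 kcal/mol at most; among the 26 pairs with a called gap at B3LYP-D3(BJ)/def2-SVP the order is the same at B3LYP-D3(BJ)/def2-TZVP for 21, the other way round for none and too close to call for 5; this pair is one of those counted.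

With a further pair of the class in view, carry the gap over from B3LYP-D3(BJ)/def2-SVP to B3LYP-D3(BJ)/def2-TZVP unchanged and allow 0.7 kcal/mol, which covers eight cases of ten; a single barrier is another matter: its median move, 4.6 kcal/mol, is at least twice the gap's, 0.5 kcal/mol; the 0.7 kcal/mol comes from the spread of the gaps' moves and holds nothing of the error of either level.

This pair's own move of the gap, 0.6 kcal/mol, lies within the 0.7 kcal/mol of eight in ten; the pair's order holds: the trifluoromethyl member has the lower barrier at B3LYP-D3(BJ)/def2-SVP and at B3LYP-D3(BJ)/def2-TZVP.

How often such an estimate holds was counted on some computed cases of the class; for further cases it may hold less often.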